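`[H]/[C-:1]=N/[NH+:6]=[CH2:7]`

A: Start with the bonds. C7-C1 forms, and that is the only new bond. C7-N6 is drawn double in the open chain and drops to a single bond in the product. The open species is `[H]/[C-:1]=N/[NH+:6]=[CH2:7]`, the closed one `N1=[CH:1][CH2:7][NH:6]1`.

B: Let me read the chain. C1 bears one hydrogen and the formal negative charge, and it is doubly bonded to an unlabelled nitrogen. That nitrogen is joined to N6, which carries a hydrogen and the formal positive charge. C7 is the methylene end.

A: Yes. C1 and C7 are the two ends of a chain of four heavy atoms, so joining them closes a four-membered ring. In the product both formal charges are gone, and N6 keeps its hydrogen.

B: And the double bond from C1 to the unlabelled nitrogen is drawn double on both sides, so I give it no word. No atom leaves and none arrives: the whole step is `[H]/[C-:1]=N/[NH+:6]=[CH2:7]>>N1=[CH:1][CH2:7][NH:6]1`. What I want next is the height of the saddle point. How is the energy counted?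

A: The saddle point and the minima on both sides of it were optimised once, and every other level is a single point on those structures. For the convention, the level is B3LYP-D3(BJ)/def2-SVP in the gas phase and the energies are given in electronic energy, unless something else is named; a barrier is counted from the minimum at the reactant end of the path.

B: Then two questions stay open. How high is the barrier to closing C7-C1 at the level of the geometries? And what do the other three levels make of the same set of structures?

A: One answer covers both. For this ring closure, the barrier in electronic energy above the minimum at the reactant end of the path in the gas phase, always with the saddle point and the minima on both sides as optimised at B3LYP-D3(BJ)/def2-SVP, comes to 7.7 kcal/mol at B3LYP-D3(BJ)/def2-SVP, 8.0 kcal/mol at B3LYP/def2-SVP, 8.7 kcal/mol at M06-2X/def2-TZVP and 7.3 kcal/mol at ωB97M-V/def2-TZVP.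

B: Reaction energies next, in the same order of levels. What does the closed ring come to against the open chain?

A: With the geometry's own level the calculation finds a reaction energy of -43.8 kcal/mol in electronic energy between the minima at the two ends of the path at B3LYP-D3(BJ)/def2-SVP in the gas phase. The second level in the row yields a reaction energy of -43.8 kcal/mol in electronic energy between the minima at the two ends of the path at B3LYP/def2-SVP//B3LYP-D3(BJ)/def2-SVP in the gas phase.

B: And the two levels with the other basis set?

A: One of them gives a reaction energy of -49.1 kcal/mol in electronic energy between the minima at the two ends of the path at M06-2X/def2-TZVP//B3LYP-D3(BJ)/def2-SVP in the gas phase. The remaining one returns a reaction energy of -50.0 kcal/mol in electronic energy between the minima at the two ends of the path at ωB97M-V/def2-TZVP//B3LYP-D3(BJ)/def2-SVP in the gas phase.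

B: Now back to the barrier, each level set against the level of the geometries. By how much does each one differ?

A: Taking them in the row as before, in electronic energy in the gas phase, the change from B3LYP-D3(BJ)/def2-SVP to B3LYP/def2-SVP//B3LYP-D3(BJ)/def2-SVP moves the barrier, counted from the minimum at the reactant end of the path, by 0.2 kcal/mol, which counts as about the same.

B: The third level?

A: There, in electronic energy in the gas phase, the change from B3LYP-D3(BJ)/def2-SVP to M06-2X/def2-TZVP//B3LYP-D3(BJ)/def2-SVP moves the barrier, counted from the minimum at the reactant end of the path, by 1.0 kcal/mol, which counts as about the same.

B: And the fourth?

A: For that one, in electronic energy in the gas phase, the change from B3LYP-D3(BJ)/def2-SVP to ωB97M-V/def2-TZVP//B3LYP-D3(BJ)/def2-SVP moves the barrier, counted from the minimum at the reactant end of the path, by 0.5 kcal/mol, which counts as about the same.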